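`C=[C:2](C/[N:4]=[CH:6]\C)[NH2:1]`

In the reactant an amino group, N1, and a terminal methylene group both sit on the alkene carbon C2, and a methylene link joins C2 to the imine nitrogen N4. The imine carbon C6 carries a methyl group and one hydrogen, and N4 carries no hydrogen. The step is `C=[C:2](C/[N:4]=[CH:6]\C)[NH2:1]>>C=[C:2]1C[N:4]1[CH:6](C)[NH2:1]`. The class of this step gathers steps that start from one molecule, drawn from a public data set and recomputed at one level, in each of which, as here, two carbon-nitrogen bonds form, a carbon-nitrogen bond breaks and a carbon-nitrogen double bond becomes a single bond. Membership goes by the changing bonds and by which of them share an atom, not by what else the molecule bears; the largest member has 10 non-hydrogen atoms. The reactant is a single open-chain molecule, an amino-substituted alkene with an imine at the end of its side chain. C2-N1 breaks, N1-C6 forms and C2-N4 forms, and C6-N4 drops to a single bond. At the saddle point the reacting atoms N1, C2, N4 and C6 form a ring of four atoms. New in the product is a three-membered ring made of C2, N4 and the carbon of the methylene link. C2 bears N4 in place of N1, and N4 now bears three carbons: C2, the link carbon and C6. C6 bears N1 as an amino group, next to N4, its methyl group and its hydrogen. The two barriers are taken from the minimum at the reactant end of the path; one level serves throughout, B3LYP-D3(BJ)/def2-SVP in the gas phase, for geometries and harmonic frequencies too; in this class one molecule passes through the saddle point. The zero-point energy is the vibrational energy left at absolute zero; the saddle point's share less the starting point's is added to the electronic barrier. This step's barrier goes from 78.3 kcal/mol in electronic energy to 77.0 kcal/mol with zero-point energy: by -1.3 kcal/mol. 97 of this class's steps give a median correction of -1.9 kcal/mol; their middle four fifths span -3.4 kcal/mol to -1.0 kcal/mol; the step told here lies inside that range. A margin of 1.5 kcal/mol around the electronic barrier less 1.9 kcal/mol took in at least four in five of these steps: keep it for a further step. The rule's answer for this step is 76.4 kcal/mol, the calculated barrier 77.0 kcal/mol; they part by 0.6 kcal/mol: inside the margin.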